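`n1n(cnc1)[C@H](c1ccc(c(O)c1)OC)c1ccc(c(OC[CH:3]=[CH2:8])[c:4]1)OC`

In the reactant, the ring carbon C4 carries the unpaired electron. One of its ring neighbours bears the allyloxy group, and the other bears the branched carbon that holds the triazolyl group and another aryl ring. The allyloxy group ends in an alkene, with C3 as its inner carbon and C8 as its terminal methylene carbon. The reaction as drawn is `n1n(cnc1)[C@H](c1ccc(c(O)c1)OC)c1ccc(c(OC[CH:3]=[CH2:8])[c:4]1)OC>>n1([C@@H](c2[c:4]3[CH2:8][CH:3]COc3c(OC)cc2)c2ccc(c(c2)O)OC)cncn1`. Read left to right, the step is a six-membered ring closure by an aryl radical onto an allyl group. One bond forms, C8-C4, and C8-C3 drops to a single bond, with the unpaired electron on C3 in the product.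

The forecaster reasoned that an aryl radical should be very reactive and that forming the aryl-alkyl bond should release much energy. It reasoned that addition to a terminal alkene should therefore have a small intrinsic barrier. The forecaster reasoned that the short tether should make the required approach harder, since the alkene would have to swing toward C4. The forecaster expected the barrier to exceed that of an unconstrained addition. The forecaster expected an early transition state with C8-C4 long, and it reasoned that the ring should pull that bond tighter than in an untethered addition.

For the new bond, the optimised geometries show C8-C4 at 2.36 Å at the saddle point and C8-C4 measuring 1.51 Å at the path's end. The blind guess of 2.30 Å for C8-C4 in the transition state turned out 0.06 Å too short. The alkene bond has C8-C3 measuring 1.32 Å at the reactant end of the path, C8-C3 measuring 1.34 Å in the transition structure and C8-C3 measuring 1.48 Å at the path's end.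

For the energies of this step, counting starts at the reactant-side minimum, in gas-phase electronic energy. The origin of structures and energies is OrbMol v2, which is a neural network potential. The climb comes out as a 5.4 kcal/mol barrier. The blind forecast of 9.0 kcal/mol for the barrier lay 3.6 kcal/mol too high. For the step as a whole, the computation returns a -39.1 kcal/mol reaction energy, from start to end of the path. The barrier rests on a single starting conformer. The potential approximates ωB97M-V/def2-TZVPD.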